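Read as drawn, the alkene `CC(C)C[CH:6]=[C:4](C)C` has two unlike ends. C4 carries two methyl groups and no hydrogen. C6 carries one hydrogen and an isobutyl chain, whose branch point stands one methylene group away from C6. That chain takes no part in the bonds that change. The partner is nitrous oxide, `[N-:9]=[N+:3]=[O:5]`, a chain of three atoms with a formal negative charge on the terminal N9, a formal positive charge on the central N3, and O5 at the other terminus. Neither terminus bears a substituent, so the two ends of the chain differ only as nitrogen and oxygen.

Each terminus must find one carbon of the alkene, and there are two ways of pairing them. The first is drawn in `[N-:9]=[N+:3]=[O:5].CC(C)C[CH:6]=[C:4](C)C>>CC(C)C[C@@H:6]1[N:9]=[N:3][O:5][C:4]1(C)C`. There O5-C4 forms and N9-C6 forms, and the five-membered ring of `CC(C)C[C@@H:6]1[N:9]=[N:3][O:5][C:4]1(C)C` closes; this path goes by the name methyl-bearing carbon at oxygen. The second pairs the same atoms crosswise. O5-C6 forms and N9-C4 forms, giving the five-membered ring of `CC(C)C[C@@H:6]1[O:5][N:3]=[N:9][C:4]1(C)C`, on the path named methyl-bearing carbon at nitrogen. On either path O5-N3 drops to a single bond and C4-C6 drops to a single bond. Both rings hold the same five atoms and the same substituents. What differs is the neighbour: the carbon with two methyl groups is bonded to O5 in the first product and to N9 in the second.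

Before any calculation, the forecaster pictured an electron-poor dipole meeting an electron-rich alkene. It reasoned that the filled orbital of the alkene and the empty orbital of the dipole would control the addition. The forecaster thought that N9 would carry the larger coefficient in the empty orbital. It reasoned that the two methyl groups on C4 would push density toward C6. That carbon should then have the larger coefficient in the filled orbital. The forecaster judged that the best match would pair N9 with C6 and O5 with C4. It also reasoned that the bond from nitrogen to C6 would form ahead of the bond from oxygen. Positive character should then gather on the carbon not yet bonded. The forecaster argued that the tertiary C4 would stabilise this charge better than the secondary C6 would. The forecaster expected that the methyl-bearing carbon at oxygen path would have the lower barrier, and that the gap would be clear.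

Unless something else is named, an energy here is an electronic energy at ωB97M-V/def2-TZVP on geometries from B3LYP-D3(BJ)/def2-SVP in the gas phase and a barrier is counted from the separated molecules. On the order of the two barriers, the blind forecast that the methyl-bearing carbon at oxygen path would have the lower barrier holds: the barrier in electronic energy above the separated molecules at ωB97M-V/def2-TZVP//B3LYP-D3(BJ)/def2-SVP in the gas phase on the methyl-bearing carbon at oxygen path, 27.8 kcal/mol, is lower than that on the methyl-bearing carbon at nitrogen path, 28.9 kcal/mol. The blind forecast of 3.0 kcal/mol for the gap by which the methyl-bearing carbon at oxygen path would lie below the other, both barriers taken in electronic energy above the separated molecules at ωB97M-V/def2-TZVP//B3LYP-D3(BJ)/def2-SVP in the gas phase, came out 1.9 kcal/mol too large, which counts as a hit.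

The saddle points come next, beginning with the distances between the atoms that must bond. At each transition state the reacting atoms form a ring of five atoms. The first path has lengths of 2.15 Å for O5-C4 and 2.02 Å for N9-C6 at the transition state of the methyl-bearing carbon at oxygen path. The second path, methyl-bearing carbon at nitrogen, has lengths of 2.11 Å for O5-C6 and 2.03 Å for N9-C4 at the transition state of the methyl-bearing carbon at nitrogen path. Of the two paths as a pair, the methyl-bearing carbon at oxygen path is favoured over the methyl-bearing carbon at nitrogen path, of the paths computed. In numbers, the barrier in electronic energy above the separated molecules at ωB97M-V/def2-TZVP//B3LYP-D3(BJ)/def2-SVP in the gas phase of the methyl-bearing carbon at nitrogen path lies 1.1 kcal/mol above that of the methyl-bearing carbon at oxygen path.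

What, then, sets the two saddle points apart? Bond orders are Wiberg bond orders in the IAO basis, at B3LYP-D3(BJ)/def2-SVP. The transition state is early in both paths, and the mean share of their change in bond order that the two forming bonds have made at the transition state of the methyl-bearing carbon at oxygen path, 38%, and that at the transition state of the methyl-bearing carbon at nitrogen path, 39%, are about the same. How evenly do the two forming bonds share that progress at each saddle point? The synchronicity at the transition state of the methyl-bearing carbon at oxygen path, 0.83, is smaller than that at the transition state of the methyl-bearing carbon at nitrogen path, 0.89. The products come into the comparison as well. The reaction energy in electronic energy between the separate, relaxed molecules of the two sides at ωB97M-V/def2-TZVP//B3LYP-D3(BJ)/def2-SVP in the gas phase on the methyl-bearing carbon at oxygen path, -14.7 kcal/mol, and that on the methyl-bearing carbon at nitrogen path, -13.8 kcal/mol, are about the same. One further pair of barriers remains. The barrier in electronic energy above the separated molecules at B3LYP-D3(BJ)/def2-SVP in the gas phase on the methyl-bearing carbon at nitrogen path, 23.6 kcal/mol, is higher than that on the methyl-bearing carbon at oxygen path, 22.3 kcal/mol.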